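`[H]/N=[C:3](/CO)[CH2:7]/[C-:2]=[O+:1]\[H]`

Question: how does the imine-bearing carbon C3 pass from the methylene carbon C7 to its neighbour C2 in `[H]/N=[C:3](/CO)[CH2:7]/[C-:2]=[O+:1]\[H]>>[H]/N=[C:3](/CO)[C:2]([OH:1])=[CH2:7]`, where on the path does the transition state lie, and how high is the barrier?

Begin at the reactant end, with every bond as drawn. In `[H]/N=[C:3](/CO)[CH2:7]/[C-:2]=[O+:1]\[H]` the carbon C3 carries the imine nitrogen and a hydroxymethyl group, and its third substituent is the methylene carbon C7. C7 is bonded in turn to C2. C2 is drawn with a negative formal charge and a double bond to O1, which bears a hydrogen and a positive formal charge. C2 has only these two heavy-atom neighbours, C7 and O1. In the product `[H]/N=[C:3](/CO)[C:2]([OH:1])=[CH2:7]` the same C3, with imine and hydroxymethyl groups untouched, is attached to C2. C2 now holds a plain hydroxyl group on O1, and C7 is a terminal methylene carbon.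

Comparing the two drawings gives the list of changes. C2-C3 forms. C3-C7 breaks. C2-O1 drops to a single bond. C2-C7 rises to a double bond. The group on C3 moves over one position, from C7 to C2, and the three carbons C2, C3 and C7 make up the ring of three reacting atoms at the transition state.

Three things are open. How far apart are C2 and C3 where the bond changes set in? Where does the transition state lie? What does the passage cost?

Two conventions are needed for the answers: bond orders are Wiberg bond orders in the IAO basis, and what follows is electronic energy at B3LYP-D3(BJ)/def2-SVP in the gas phase wherever nothing else is named, with each barrier counted from the minimum at the reactant end of the path.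

The place to look at the start of the stretch is the triangle of C2, C3 and C7, with one side still open: at 1% of the stretch of the path in which the bonds change the electronic energy at B3LYP-D3(BJ)/def2-SVP in the gas phase is 4.0 kcal/mol above the minimum at the reactant end of the path, with C2-C3 at 2.23 Å (bond order 0.07), C3-C7 at 1.54 Å (0.92).

Next comes the position of the top of the path. In the calculation, the transition state comes at 47% of the stretch of the path in which the bonds change, and judged by how far the bond changes have come, the transition state is central. On the state of the two bonds to C3 there, at the transition state, C2-C3 is further along than C3-C7. On the manner of the change, along the path the bonds change in one stage.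

Beyond the top, the thing to look at is again the pair of bonds that C3 makes within the triangle: at 75% of the stretch of the path in which the bonds change the electronic energy at B3LYP-D3(BJ)/def2-SVP in the gas phase is 4.0 kcal/mol above the minimum at the reactant end of the path, with C2-C3 at 1.56 Å (bond order 0.87), C3-C7 at 1.98 Å (0.22).

There remains the cost. The path itself has a barrier in electronic energy above the minimum at the reactant end of the path at B3LYP-D3(BJ)/def2-SVP in the gas phase that comes to 17.0 kcal/mol. An energy evaluation on the same geometries yields a barrier in electronic energy above the minimum at the reactant end of the path at ωB97M-V/def2-TZVP//B3LYP-D3(BJ)/def2-SVP in the gas phase that comes to 19.6 kcal/mol.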